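Start with what is drawn around the reacting atoms in `CC(C)(c1ncco1)[C:7]#[CH:3].C[S:6][OH:4]>>CC(C)(c1ncco1)/[CH:7]=[CH:3]/[S@@:6](C)=[O:4]`. As drawn, from left to right, this step is a syn addition of a sulfenic acid to an alkyne over five centres, giving the vinyl sulfoxide. What sits at the alkyne end? C3 is the terminal carbon and carries one hydrogen of its own. C7, its inner neighbour, is joined to a quaternary carbon bearing two methyl groups and an oxazole ring, attached through the ring carbon between nitrogen and oxygen. And the other molecule? You have methanesulfenic acid: S6 carries a methyl group and O4, and O4 carries H4. Which bonds must change? Two bonds form, C7-H4 and C3-S6, and one breaks, O4-H4. What is new in the product? C7-C3, a triple bond in the alkyne, is drawn as a double bond, and so is S6-O4, a single bond in the sulfenic acid. C7 now bears the former H4 beside the quaternary carbon, C3 bears the sulfur beside its own hydrogen, and S6 bears O4 as the sulfoxide oxygen next to its methyl group. On geometries from B3LYP-D3(BJ)/def2-SVP throughout: electronic energies in the gas phase, with barriers from the separated molecules. This step's barrier reads 14.4 kcal/mol at M06-2X/def2-TZVP and 13.6 kcal/mol at ωB97M-V/def2-TZVP, a move by -0.8 kcal/mol. Among the 338 steps of its class computed alike the median move is -0.6 kcal/mol; between -1.1 kcal/mol and -0.3 kcal/mol lie eight of ten: this step lies inside that span. The class's median added to the barrier at M06-2X/def2-TZVP estimates the barrier at ωB97M-V/def2-TZVP for a next step computed alike, 0.5 kcal/mol being the allowance: it held in eight of ten or more of these steps. Taken as it is, this step's barrier at M06-2X/def2-TZVP misses the one at ωB97M-V/def2-TZVP by 0.8 kcal/mol; with the median added it reads 13.8 kcal/mol and misses by 0.2 kcal/mol: within the allowance. This step is one of the 338 steps counted.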